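How high is the barrier for `COC(=O)[N:9]=[N+:6]=[N-:2].FC(F)(F)OC[C:8]#[CH:7]>>COC(=O)[n:9]1[n:6][n:2][c:8](COC(F)(F)F)[cH:7]1`, how long are the two new bonds at the transition state, and how far along the path does that state stand?

A forecaster who saw only these structures would begin at the carbonyl group on N9, which should lower the frontier orbitals of the azide and, the forecaster mistakenly supposed, leave N9 the less nucleophilic end, whereas in an azide the substituted nitrogen is the more nucleophilic one. Let us read the drawing with care, one atom at a time. The azide chain runs from N9 through N6 to N2, and N9 carries the methoxycarbonyl group. The alkyne has C7 at its terminal position, with its hydrogen, and C8 carries the methylene group that leads to the trifluoromethoxy group. Two bonds form, N9-C7 and N2-C8. The product is a five-membered ring of three nitrogens and two carbons. Partner A is `COC(=O)[N:9]=[N+:6]=[N-:2]`, which bears N2, N6 and N9, and partner B is `[CH:7]#[C:8]COC(F)(F)F`, which bears C7 and C8.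

As drawn, from left to right, this step is a 1,3-dipolar cycloaddition of an azide to an alkyne.

Back to the forecast, then. On its mistaken premise about N9, the forecaster took N2 to be the more electron-rich end and the more reactive one. The forecaster reasoned that N2-C8 should therefore be the shorter new bond at the saddle point, and that N9-C7 should lag slightly. The forecaster judged that the carbons of the alkyne would be only modestly polarized and that the orbital match with the azide would be mediocre. It reasoned that the carbonyl group on N9 should trim the barrier a little. The forecaster expected a strongly exothermic closure of the ring, and it concluded that the transition state should be early. It pictured both forming bonds as still long beside the ring bonds of the product.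

Now we can turn to the calculation, and first to what its numbers mean. Unless something else is named, an energy here is an electronic energy at ωB97M-V/def2-TZVP on geometries from B3LYP-D3(BJ)/def2-SVP in the gas phase and a barrier is counted from the separated molecules. By bond order is meant the Wiberg bond order in the IAO basis, by charge the IAO charge, at B3LYP-D3(BJ)/def2-SVP.

Your first question was the height of the climb. On the geometries optimised at B3LYP-D3(BJ)/def2-SVP, the saddle point's and those of the minima on both sides, the barrier in electronic energy above the separated molecules in the gas phase comes to 12.2 kcal/mol at B3LYP-D3(BJ)/def2-SVP, 12.3 kcal/mol at PBE0-D3(BJ)/def2-SVP, 15.8 kcal/mol at PBE0-D3(BJ)/def2-TZVP, 16.6 kcal/mol at ωB97X-D/def2-SVP and 19.0 kcal/mol at ωB97M-V/def2-TZVP. The blind forecast of 24.0 kcal/mol for the barrier in electronic energy above the separated molecules at ωB97M-V/def2-TZVP//B3LYP-D3(BJ)/def2-SVP in the gas phase turned out 5.0 kcal/mol too high. For the whole step, from one side of the arrow to the other, the calculation arrives at a reaction energy of -69.1 kcal/mol at ωB97M-V/def2-TZVP//B3LYP-D3(BJ)/def2-SVP in the gas phase, in electronic energy, between the separate, relaxed molecules of the two sides.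

What does it cost to bring each partner into its shape at the saddle point? The electronic distortion energy of partner A at B3LYP-D3(BJ)/def2-SVP in the gas phase, 19.1 kcal/mol, is larger than that of partner B, 6.5 kcal/mol. Set against that distortion stands an electronic interaction energy of -13.3 kcal/mol between the two distorted partners at the transition state at B3LYP-D3(BJ)/def2-SVP in the gas phase.

Your second question concerned the new bonds, and we take them one at a time. The optimised structure has N9-C7 measuring 2.17 Å at the transition state. The forecast of 2.30 Å for N9-C7 turned out 0.13 Å too long, which counts as a hit. The other new bond appears as N2-C8 measuring 2.21 Å. The forecast of 2.15 Å for N2-C8 turned out 0.06 Å too short, which counts as a hit. Side by side, N2-C8 at the transition state, 2.21 Å, is longer than N9-C7, 2.17 Å. In the finished ring the path ends with N9-C7 measuring 1.37 Å at the product end of the path and N2-C8 measuring 1.37 Å.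

Your last question was how far along the path the saddle point stands. The forming bonds show a bond order of 0.27 for N9-C7 at the transition state and a bond order of 0.28 for N2-C8. Inside the partners the saddle point keeps a bond order of 2.18 for N6-N2 and a bond order of 2.54 for C7-C8. As for charge, partner A has taken up 0.04 e of charge at the transition state, and partner B has given up 0.04 e of charge at the transition state. In outline, along the path the bonds change in one stage. On their relative progress, at the transition state, N9-C7 and N2-C8 are about equally far along. On average the two forming bonds stand at 22% of their change in bond order at the transition state. The blind forecast that the transition state would be early holds: the saddle point is early.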